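Four bonds are at stake in `CC(C)[C@@H:7]1[CH:8]=[N:6][CH2:3]1>>CC(C)/[CH:7]=[CH:8]\[N:6]=[CH2:3]`: C7-C3 has to break, C7-C8 rises to a double bond, N6-C3 rises to a double bond, and C8-N6 drops to a single bond. No bond forms between atoms that start unbonded. Check the drawing atom by atom, and take nothing on trust. The reactant holds a four-membered ring. Its members are C7, C8, N6 and C3, in that order around the ring. C7 carries the isopropyl group and one hydrogen, and it is the stereocentre of the molecule. C8 carries one hydrogen and is double-bonded to N6. C3 is a methylene group between N6 and C7. The product has no ring: an open chain runs from the isopropyl group through C7, C8 and N6 to C3, which is now a methylene end. C7 and C8 share one double bond, N6 and C3 share the other, and the single bond C8-N6 stands between them. As drawn, from left to right, this step is a four-electron ring opening of a 1-azetine.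

C7-C3 is the one bond that is lost outright, so it is the one to watch. One convention comes ahead of any number: what follows is electronic energy at B3LYP-D3(BJ)/def2-SVP in the gas phase wherever nothing else is named, with each barrier counted from the minimum at the reactant end of the path. Bond orders are Wiberg bond orders in the IAO basis.

How long is C7-C3 at the opening of the stretch in which the bonds change, and what is the energy there? 4% into the stretch of the path in which the bonds change, the electronic energy at B3LYP-D3(BJ)/def2-SVP in the gas phase stands at 15.8 kcal/mol above the minimum at the reactant end of the path; C7-C3 is 1.80 Å long (bond order 0.92).

Does the path break into stages, or does it run as one? The path has a single stage.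

How high is the pass for a ring held shut by C7-C3? The calculation finds a barrier in electronic energy above the minimum at the reactant end of the path at B3LYP-D3(BJ)/def2-SVP in the gas phase that comes to 37.9 kcal/mol. Beside it stands a barrier in electronic energy above the minimum at the reactant end of the path at ωB97M-V/def2-TZVP//B3LYP-D3(BJ)/def2-SVP in the gas phase that comes to 41.5 kcal/mol.

Where along the way does the transition state lie? The transition state comes at 42% of the stretch of the path in which the bonds change. And how far have the bonds come at that saddle point? Judged by how far the bond changes have come, the transition state is central. Where does C7-C3 itself pass the middle of its change? C7-C3 reaches half of its change at 46% of the stretch of the path in which the bonds change.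

A sceptic still wants to see the ring bond at the close of the stretch: is anything left of C7-C3 there? 100% into the stretch of the path in which the bonds change, the electronic energy at B3LYP-D3(BJ)/def2-SVP in the gas phase stands at 8.8 kcal/mol above the minimum at the reactant end of the path; C7-C3 is 2.66 Å long (bond order 0.10). At 100% of that stretch the path is not yet at its end: the energy there lies 12.3 kcal/mol above the minimum at the product end of the path. The calculation gives a reaction energy in electronic energy between the minima at the two ends of the path at B3LYP-D3(BJ)/def2-SVP in the gas phase that comes to -3.5 kcal/mol.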